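A: Take what the forecaster could see. It had the drawn structures, the bonds that change, the level, the medium and the question. It had no number of the calculation, neither an energy nor a length.

B: Then show me the drawing.

A: The step is `CC[C@:9](C(OC)OC)([C:7](=[O:5])[O-:3])[N+:6](=O)[O-:2]>>CC/[C:9](C(OC)OC)=[N+:6](\[O-])[O-:2].[C:7](=[O:5])=[O:3]`.

B: Read it off for me, starting at C9.

A: On the left, C9 carries four groups: the ethyl group, the dimethoxymethyl group, the nitro group through N6, and the carboxylate carbon C7. The negative charge of the carboxylate is drawn on O3. On the right, C7 stands with O3 and O5 in carbon dioxide, with O3-C7 now a double bond, and C9 is joined to N6 by a double bond, while the double bond from N6 to the unlabelled nitro oxygen has dropped to a single bond. C7-C9 is the bond drawn as breaking.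

A: The step drawn here, read from left to right, is a loss of carbon dioxide from a nitroacetate anion.

B: What did the forecaster make of those structures?

A: The forecaster reasoned that the electron pair left behind on C9 would be taken up by the nitro group. It argued that this group should stabilise the charge on C9 all along the path. It expected a barrier lower than that of an unactivated carboxylate. It also expected relief at the quaternary centre as C9 flattens, and that this should lower the barrier further.

B: Was anything expected to work against that?

A: The forecaster judged that the continuum medium should stabilise the reactant somewhat more than the delocalised product anion, so the barrier should not vanish. From these arguments the forecaster guessed one figure for the barrier.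

B: And the geometry at the saddle point?

A: The forecaster pictured C7-C9 stretched there, and it guessed a length for that bond. The forecaster reasoned that the departing fragment would be neutral and well formed while the anion would be only partly developed. It concluded that the transition state would be central.

B: Start with the height, then.

A: Energies need their setting. The setting, unless another is named: electronic energy, ωB97X-D/def2-TZVP//B3LYP-D3(BJ)/ma-def2-SVP (with p functions on hydrogen), a conductor-like polarizable continuum model of water, with a barrier measured from the reactant at its lowest located minimum; the geometries were optimised in that medium too. The calculation gives a barrier that comes to 14.0 kcal/mol in electronic energy above the reactant at its lowest located minimum at ωB97X-D/def2-TZVP//B3LYP-D3(BJ)/ma-def2-SVP (with p functions on hydrogen) in a conductor-like polarizable continuum model of water. The blind forecast of 21.0 kcal/mol for the barrier in electronic energy above the reactant at its lowest located minimum at ωB97X-D/def2-TZVP//B3LYP-D3(BJ)/ma-def2-SVP (with p functions on hydrogen) in a conductor-like polarizable continuum model of water came out 7.0 kcal/mol too high.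

B: How do the two ends of the step compare?

A: Between reactant and products stands a 7.0 kcal/mol reaction energy in electronic energy between the separate, relaxed molecules of the two sides at ωB97X-D/def2-TZVP//B3LYP-D3(BJ)/ma-def2-SVP (with p functions on hydrogen) in a conductor-like polarizable continuum model of water.

B: What does the saddle point look like at the breaking bond?

A: The saddle point has a single imaginary frequency of 328i cm-1. The path opens with C7-C9 measuring 1.61 Å at the reactant end of the path and arrives at C7-C9 measuring 2.22 Å at the transition state. The forecast of 2.20 Å for C7-C9 came out 0.02 Å too short, which counts as a hit.

B: How far have the other bonds come at that point?

A: The bond orders are of Wiberg's kind, in the IAO basis and the charges are IAO charges, at B3LYP-D3(BJ)/ma-def2-SVP (with p functions on hydrogen). The optimised structure has a C7-C9 bond order of 0.26 at the transition state, an O3-C7 bond order of 1.77 and a C7-O5 bond order of 1.77. Around the nitrogen stand a C9-N6 bond order of 1.21 and an N6-O2 bond order of 1.29. C7-C9 has made 69% of its change in bond order.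

B: And the charges at the two carbons?

A: The path carries a charge of 0.51 e on C7 at the reactant end of the path and a charge of 0.62 e on C7 at the transition state. At the other end of the bond it has a charge of 0.01 e on C9 at the reactant end of the path and a charge of -0.08 e on C9 at the transition state.

B: How many stages does the path have?

A: Along the path the bonds change in one stage.

B: Where along it does the saddle point sit?

A: The blind forecast that the transition state would be central does not hold: the transition state is late.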